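Student: Which bonds have to be made and broken in `C[C:1](C)=[S+:8][O-:7].C[C:4]#[C:9]C>>C[C:1]1(C)[S:8][O:7][C:9](C)=[C:4]1C`?

Tutor: Two bonds have to be made: C1-C4 and O7-C9. The drawing breaks no bond outright. The step drawn here, read from left to right, is a 1,3-dipolar cycloaddition of a sulfine (a thiocarbonyl oxide) to an alkyne. On the left stands `C[C:1](C)=[S+:8][O-:7]`: C1 carries two methyl groups and a double bond to S8, S8 has a formal positive charge, and O7, bonded to S8, has a formal negative one. Beside it stands the alkyne `C[C:4]#[C:9]C`, with a triple bond C4-C9 and one methyl group on each of C4 and C9. On the right stands `C[C:1]1(C)[S:8][O:7][C:9](C)=[C:4]1C`, a neutral five-membered ring that runs C1, S8, O7, C9, C4 and back to C1. C1-S8 drops to a single bond there, and C4-C9 is a double bond.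

The comparison is of electronic energies in the gas phase; by reaction energy is meant the difference between the separate, relaxed molecules of the two sides; the geometries come from B3LYP-D3(BJ)/def2-SVP and stay the same at both levels. This step's reaction energy reads -47.4 kcal/mol at B3LYP/def2-SVP and -56.0 kcal/mol at B3LYP-D3(BJ)/def2-SVP, a shift of -8.6 kcal/mol. For this class (679 counted steps), the median shift is -8.7 kcal/mol, with eight of ten between -10.6 kcal/mol and -6.5 kcal/mol; this step is among those counted and lies inside that span. As to a further step of the class, the class's rule gives that step's reaction energy at B3LYP-D3(BJ)/def2-SVP as the one at B3LYP/def2-SVP less 8.7 kcal/mol, with a margin of 2.2 kcal/mol (how far that span reaches from its median); the margin tells how well the one level can stand in for the other in this class, not how accurate either is. Applied to this step, the rule turns -47.4 kcal/mol into -56.1 kcal/mol (less 8.7 kcal/mol), against -56.0 kcal/mol at B3LYP-D3(BJ)/def2-SVP; the two values lie 0.1 kcal/mol apart, inside the margin. Oxidised sulfur needs a larger basis than def2-SVP. With the geometries unchanged, a better level, ωB97M-V/def2-TZVP, gives this step a reaction energy of -46.1 kcal/mol.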